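A: Take the step as drawn: `COC[C-:1]([C:4](C)=[CH2:2])[N+:9](C)=[CH2:3]>>COC[C:1]1=[C:4](C)[CH2:2][CH2:3][N:9]1C`. C3-C2 forms, and no bond breaks.

B: So the rest is a shift of double bonds?

A: Yes. C4-C2 drops to a single bond, N9-C3 drops to a single bond, and C1-C4 rises to a double bond. As drawn, from left to right, this step is a 1,5-electrocyclisation of a C-vinyl azomethine ylide.

B: What sits on these atoms?

A: C2 and C3 are methylene ends. C4 and N9 each carry a methyl group, and C1 carries a methoxymethyl group. The drawn product has a five-membered ring.

B: The drawing puts a formal negative charge on C1 and a formal positive charge on N9, and the product has neither. Do the two methylene ends differ in charge, and does the approach change that?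

A: Bond orders are Wiberg bond orders in the IAO basis and charges are IAO charges, at B3LYP-D3(BJ)/def2-SVP. The calculation has C3 with a charge of -0.31 e at the reactant end of the path and C2 with a charge of -0.37 e. Then come C3 with a charge of -0.25 e at the transition state and C2 with a charge of -0.36 e.

B: How long is the forming bond at the saddle point, and how far has it come?

A: Optimisation places C3-C2 at 2.45 Å, and C3-C2 at 1.54 Å at the product end of the path. That bond carries a C3-C2 bond order of 0.41 at the transition state. C3-C2 has covered 31% of the way to its product bond order.

B: And the three bonds that shift?

A: They show a C1-C4 bond order of 1.43, an N9-C3 bond order of 1.31 and a C4-C2 bond order of 1.44.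

B: Where does that put the saddle point between the two ends?

A: The transition state is early, and the path has a single stage.

B: How high is the climb?

A: Unless the sentence names something else, read every energy as electronic energy at ωB97M-V/def2-TZVP on geometries from B3LYP-D3(BJ)/def2-SVP in the gas phase and every barrier as measured from the minimum at the reactant end of the path. The calculation finds a 7.5 kcal/mol barrier above the minimum at the reactant end of the path, in electronic energy at ωB97M-V/def2-TZVP//B3LYP-D3(BJ)/def2-SVP in the gas phase.

B: Does a polar continuum around the molecule move it?

A: At B3LYP-D3(BJ)/def2-SVP, in electronic energy, the SMD (solvation model based on density) continuum model of acetonitrile in place of the gas phase moves the barrier, counted from the reactant at its lowest located minimum, by 0.7 kcal/mol: the two values count as about the same.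

B: Where does the step end?

A: It ends with a reaction energy of -50.9 kcal/mol between the minima at the two ends of the path, in electronic energy at ωB97M-V/def2-TZVP//B3LYP-D3(BJ)/def2-SVP in the gas phase.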